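`[SH-:4].CC(=O)[CH2:2][Br:5]`

Two bonds carry this reaction: S4-C2 forms, and C2-Br5 breaks. Both changes meet at one carbon, so it pays to look at what is attached to it.

The reacting pair is the hydrosulfide anion `[SH-:4]` and bromoacetone `CC(=O)[CH2:2][Br:5]`. S4 carries the negative charge and one hydrogen. C2 is a methylene carbon, bonded to Br5 on one side and to the carbonyl carbon of an acetyl group on the other. The products are the thiol `CC(=O)[CH2:2][SH:4]` and free bromide `[Br-:5]`. The formal charge that starts on S4 ends on Br5, and the ketone is drawn the same on both sides of the arrow. Written as one line, the change is `[SH-:4].CC(=O)[CH2:2][Br:5]>>CC(=O)[CH2:2][SH:4].[Br-:5]`.

That leaves a handful of things a bench chemist wants to know. Is there a stop on the way, or does the swap at C2 go through in one go? Where along the path does the top of the hill sit? How high is that hill? And where do the sulfur and the bromine stand relative to C2 at the two ends of the stretch that matters?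

Two conventions are needed to read what comes next. On the bonding side, by bond order is meant the Wiberg bond order in the IAO basis, by charge the IAO charge. On the energy side, unless something else is named, an energy here is an electronic energy at B3LYP-D3(BJ)/ma-def2-SVP (with p functions on hydrogen) in a conductor-like polarizable continuum model of acetonitrile, and a barrier is counted from the complex of the two partners; the geometries were optimised in that medium too.

Take the shape of the path to begin with: the path runs in one stage. There is then a single summit to locate.

Now walk along it from the reactant end, watching the distance from sulfur to C2 and the grip that bromine still has on that carbon. In the calculation, 1% into the stretch of the path in which the bonds change, the electronic energy at B3LYP-D3(BJ)/ma-def2-SVP (with p functions on hydrogen) in a conductor-like polarizable continuum model of acetonitrile stands at 0.5 kcal/mol above the complex of the two partners; S4-C2 is 3.15 Å long (bond order 0.05), C2-Br5 is 2.02 Å long (0.89).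

The next thing to find is the summit itself. According to the computed path, the transition state lies at 45% of the stretch of the path in which the bonds change. As for its character, judged by how far the bond changes have come, the transition state is early.

How far into the stretch does each bond get to the midpoint of its own change? For the bond to sulfur, S4-C2 reaches half of its change at 61% of the stretch of the path in which the bonds change. For the bond to bromine, C2-Br5 reaches half of its change at 52% of that stretch.

Beyond the summit the things to look at are the same two distances and the energy relative to where the pair started. On the product side, 76% into the stretch of the path in which the bonds change, the electronic energy at B3LYP-D3(BJ)/ma-def2-SVP (with p functions on hydrogen) in a conductor-like polarizable continuum model of acetonitrile stands at 6.9 kcal/mol below the complex of the two partners; S4-C2 is 2.26 Å long (bond order 0.72), C2-Br5 is 2.68 Å long (0.16).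

That leaves the height of the hill. The path's own level of theory yields a 2.9 kcal/mol barrier in electronic energy above the complex of the two partners at B3LYP-D3(BJ)/ma-def2-SVP (with p functions on hydrogen) in a conductor-like polarizable continuum model of acetonitrile. A second functional on the same geometries returns an 8.2 kcal/mol barrier in electronic energy above the complex of the two partners at ωB97M-V/def2-TZVP//B3LYP-D3(BJ)/ma-def2-SVP (with p functions on hydrogen) in a conductor-like polarizable continuum model of acetonitrile.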